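`C=CC[N+:3](=[CH2:2])[O-:8].CC(C)[C:5]#[CH:1]`

Let us start with the bonds. C2-C5 forms and O8-C1 forms; those are the two new bonds, and nothing in the drawing has to break outright. Here is the whole step on the board: `C=CC[N+:3](=[CH2:2])[O-:8].CC(C)[C:5]#[CH:1]>>C=CC[N:3]1[CH2:2][C:5](C(C)C)=[CH:1][O:8]1`.

We read the partners as drawn. In `C=CC[N+:3](=[CH2:2])[O-:8]` the nitrogen N3 carries a formal positive charge, an allyl group, the methylene carbon C2 and the oxygen O8 with its formal negative charge. In `CC(C)[C:5]#[CH:1]` the carbon C5 bears the isopropyl group and C1 is the end with the hydrogen. So the methylene carbon meets the substituted alkyne carbon, and the oxygen meets the unsubstituted one. C2-N3 drops to a single bond, and C1-C5 drops from a triple to a double bond. In the product `C=CCN1CC(C(C)C)=CO1` both formal charges are gone, and the isopropyl group stands on a ring carbon next to the methylene.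

At the saddle point the reacting atoms form a ring of five atoms: C2, N3, O8, C1 and C5.

Now we need an energy, and with it a convention: the level is B3LYP-D3(BJ)/def2-SVP in the gas phase and the energies are given in electronic energy, unless something else is named; a barrier is counted from the separated molecules. The saddle point and the minima on both sides were optimised at B3LYP-D3(BJ)/def2-SVP, and every other level we write down is a single point on those structures.

What is open, then? How high is the barrier for this step? And how does that number differ when we keep the structures and change the level?

We take the shifts before the barriers, and we keep the ordering by name, staying with the same family before we leave it. For the other small basis set, the calculation finds that in electronic energy in the gas phase, the change from B3LYP-D3(BJ)/def2-SVP to B3LYP-D3(BJ)/6-31G(d)//B3LYP-D3(BJ)/def2-SVP moves the barrier, counted from the separated molecules, by 0.9 kcal/mol, which counts as about the same. For the remaining level, in electronic energy in the gas phase, the change from B3LYP-D3(BJ)/def2-SVP to PBE0-D3(BJ)/def2-TZVP//B3LYP-D3(BJ)/def2-SVP raises the barrier, counted from the separated molecules, by 2.8 kcal/mol.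

With the shifts on the board, we write the barriers beside them: the barrier in electronic energy above the separated molecules in the gas phase, always with the saddle point and the minima on both sides as optimised at B3LYP-D3(BJ)/def2-SVP, comes to 9.2 kcal/mol at B3LYP-D3(BJ)/def2-SVP, 8.3 kcal/mol at B3LYP-D3(BJ)/6-31G(d) and 12.1 kcal/mol at PBE0-D3(BJ)/def2-TZVP.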